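How far does the barrier of this formate step depend on the kind of calculation, and what should I allow for on the next step of its kind?

Let us read the groups at the reacting atoms straight off the structures as drawn: `CC(C)[CH2:5][C@H:6](C)[O:4][CH:2]=[O:1]>>CC(C)/[CH:5]=[CH:6]/C.[O:4]=[CH:2][OH:1]`. The step drawn here, read from left to right, is an ester pyrolysis (syn elimination of an acid from a carboxylic or carbonic ester).

The reactant is a formate ester of a secondary alcohol. Its oxygen O4 is joined on one side to the formyl carbon C2, which carries one hydrogen and the carbonyl oxygen O1, and on the other side to C6. C6 is a stereocentre: besides O4 it bears a methyl group and one hydrogen, and its remaining neighbour is C5. C5 is a methylene carbon, one of its two hydrogens is named H5, and it carries an isopropyl group. The chain of reacting atoms runs from H5 over C5, C6, O4 and C2 to O1, and its two ends meet: H5-O1 forms. The bonds that break are H5-C5 and C6-O4. Three other bonds change their order: C5-C6 rises to a double bond, O4-C2 rises to a double bond, and C2-O1 drops to a single bond. At the saddle point these reacting atoms form a ring of six atoms.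

New in the products are an alkene, drawn trans, in which C5 bears the isopropyl group and C6 the methyl group, each with one hydrogen, and formic acid, in which C2 bears O4 as its carbonyl oxygen and O1 holds the former H5. The stereocentre at C6 is gone.

Geometries from B3LYP-D3(BJ)/def2-SVP; on them electronic energies in the gas phase, barriers from the reactant at its lowest located minimum. This step's barrier reads 45.2 kcal/mol at B3LYP-D3(BJ)/def2-SVP and 43.9 kcal/mol at B3LYP-D3(BJ)/def2-TZVP, a move by -1.3 kcal/mol. Of its class 202 steps are computed alike: for them that move has a median of -1.0 kcal/mol, and eight of ten lie between -1.7 kcal/mol and +0.1 kcal/mol: this step lies inside that span. For a next step of this class computed alike: add the class's median to the barrier at B3LYP-D3(BJ)/def2-SVP and allow for 1.1 kcal/mol: in eight of ten or more of these steps the sum lay that near the barrier at B3LYP-D3(BJ)/def2-TZVP. For this step the sum is 44.2 kcal/mol and the barrier at B3LYP-D3(BJ)/def2-TZVP 43.9 kcal/mol: 0.3 kcal/mol apart, within the allowance; taken as it is, the barrier at B3LYP-D3(BJ)/def2-SVP misses that at B3LYP-D3(BJ)/def2-TZVP by 1.3 kcal/mol; this step is itself among the 202 steps counted.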